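On seeing `C1CC1[C:7]([CH:6]=[C:4]=[O:8])=[O:1].[CH2:5]=[O:2]>>C1CC1[C:7]1=[CH:6][C:4](=[O:8])[O:2][CH2:5][O:1]1`, the forecaster's first glance would go to the ketene carbon C4.

The step drawn here, read from left to right, is a [4+2] cycloaddition of an alpha-oxoketene with a carbonyl compound to a 1,3-dioxin-4-one.

Partner A is `[O:8]=[C:4]=[CH:6][C:7](=[O:1])C1CC1`, which bears O1, C4, C6, C7 and O8, and partner B is `[CH2:5]=[O:2]`, which bears O2 and C5. What can be read off the drawing? C7 carries the cyclopropyl ring and the ketone oxygen O1. C6 bears one hydrogen and links C7 to C4, and C4 is the central carbon of the ketene and holds O8. Partner B has just the carbon C5 and the oxygen O2.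

Which bonds have to change? O1-C5 forms and C4-O2 forms. The drawn product holds a six-membered ring with two ring oxygens on one methylene carbon. C7-C6 rises to a double bond, while O1-C7, C6-C4 and C5-O2 each drop to a single bond. The carbonyl group at C4 keeps O8, and the cyclopropyl ring stays on C7.

Which of the two new bonds should lead? The forecaster reasoned that C4 would be strongly electrophilic. It reasoned that O2 would be the natural nucleophilic site of partner B. A lone pair of O2 should feed into C4, and that event should come first. The forecaster judged C5 to be only mildly electrophilic. It thought O1 a weaker donor while conjugated with the ketene. From this one would expect C4-O2 to be well on its way at the transition state and O1-C5 to be still long.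

How high should the barrier be? The forecaster reasoned that partner B would be small and unhindered. It argued that the approach to C4 should avoid the distortion cost of ordinary cycloadditions. The forecaster concluded that both points would keep the barrier above the complex down.

Where on the path should the transition state lie? The forecaster reasoned that two strong carbon-oxygen bonds would form at the expense of pi bonds that include a weak cumulated one. It expected a quite exothermic step and therefore an early transition state.

What does the saddle point look like? The optimised structure has a single imaginary frequency of 150i cm-1. Take first the bond from O2 to the ketene carbon: the calculation places C4-O2 at 2.19 Å at the transition state. The forecast of 1.85 Å for C4-O2 was 0.34 Å too short.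

The other forming bond is the one from the ketone oxygen to the methylene carbon, and the saddle point shows O1-C5 at 2.19 Å. The forecast of 2.10 Å for O1-C5 was 0.09 Å too short, which counts as a hit. O1-C5 at the transition state, 2.19 Å, and C4-O2, 2.19 Å, are about the same. For scale, the finished ring has O1-C5 at 1.42 Å at the product end of the path and C4-O2 at 1.39 Å.

How do the two bonds share the motion across the saddle point? Of the stretching of the two forming bonds in the imaginary mode, C4-O2 makes up 72%.

How far has the bonding itself come? Bond orders are Wiberg bond orders in the IAO basis and charges are IAO charges, at B3LYP-D3(BJ)/def2-SVP. The computed structure has O1-C5 with a bond order of 0.17 at the transition state and C4-O2 with a bond order of 0.15. Among the bonds already present, it has C7-C6 with a bond order of 1.16, O1-C7 with a bond order of 1.63 and C6-C4 with a bond order of 1.50. At the transition state, O1-C5 and C4-O2 are about equally far along, with a synchronicity of 1.00 at the transition state. The two forming bonds have made 15% of their change in bond order on average at the transition state. The blind forecast that the transition state would be early holds: the transition state is early.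

The energies remain. The level is ωB97M-V/def2-TZVP//B3LYP-D3(BJ)/def2-SVP in the gas phase and the energies are given in electronic energy, unless something else is named; a barrier is counted from the complex of the two partners. Which pair of frontier orbitals lies closer? The gap from the HOMO of partner A to the LUMO of partner B at B3LYP-D3(BJ)/def2-SVP, 5.8 eV, and the gap from the HOMO of partner B to the LUMO of partner A at B3LYP-D3(BJ)/def2-SVP, 5.7 eV, are about the same.

What does the whole step release? The path carries a reaction energy in electronic energy between the minima at the two ends of the path at ωB97M-V/def2-TZVP//B3LYP-D3(BJ)/def2-SVP in the gas phase that comes to -29.0 kcal/mol.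

And the climb to the saddle point? In the calculation, the barrier in electronic energy above the complex of the two partners in the gas phase, always with the saddle point and the minima on both sides as optimised at B3LYP-D3(BJ)/def2-SVP, comes to 4.1 kcal/mol at B3LYP-D3(BJ)/def2-SVP, 5.1 kcal/mol at B3LYP/6-31G(d), 4.3 kcal/mol at B3LYP-D3(BJ)/6-31G(d), 6.2 kcal/mol at ωB97X-D/def2-SVP and 7.6 kcal/mol at ωB97M-V/def2-TZVP. The blind forecast of 12.0 kcal/mol for the barrier in electronic energy above the complex of the two partners at ωB97M-V/def2-TZVP//B3LYP-D3(BJ)/def2-SVP in the gas phase was 4.4 kcal/mol too high.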